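`C=CC[N+:7](=[CH2:8])[O-:6].C/[CH:1]=[CH:9]/C`

Let us start with the bonds. C8-C1 forms and O6-C9 forms; those are the two new bonds. On the board we have `C=CC[N+:7](=[CH2:8])[O-:6]`, with a formal positive charge on N7 and a formal negative charge on O6, and next to it the alkene `C/[CH:1]=[CH:9]/C`. C8 is the methylene end of the three-atom unit made of C8, N7 and O6, and it meets C1. O6 is the other end of that unit, and it meets C9. As drawn, C8-N7 drops to a single bond and C1-C9 drops to a single bond. What we end up with is `C=CC[N:7]1[CH2:8][C@@H:1](C)[C@H:9](C)[O:6]1`, where the formal charges are gone and the two methyl groups sit on neighbouring carbons. At the saddle point the reacting atoms form a ring of five atoms: C8, N7, O6, C9 and C1.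

Now we need an energy scale, and we fix our convention once: barriers are counted from the separated molecules; unless something else is named they are given in electronic energy, in the gas phase, at B3LYP-D3(BJ)/def2-SVP. That is also the level at which the saddle point and the minima on both sides were optimised; every other level we write down is a single point on those structures.

What is open, then? How high is this barrier, and how does the number depend on the level named beside it?

We take the shifts before the barriers, keeping one functional and walking through its basis sets. As for the Pople-type basis, in electronic energy in the gas phase, the change from B3LYP-D3(BJ)/def2-SVP to B3LYP-D3(BJ)/6-31G(d)//B3LYP-D3(BJ)/def2-SVP moves the barrier, counted from the separated molecules, by 0.3 kcal/mol, which counts as about the same. With the triple-zeta basis, in electronic energy in the gas phase, the change from B3LYP-D3(BJ)/def2-SVP to B3LYP-D3(BJ)/def2-TZVP//B3LYP-D3(BJ)/def2-SVP raises the barrier, counted from the separated molecules, by 4.8 kcal/mol.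

Next we turn to the second functional, again one basis set after another. Here in electronic energy in the gas phase, the change from B3LYP-D3(BJ)/def2-SVP to M06-2X/6-311+G(d,p)//B3LYP-D3(BJ)/def2-SVP raises the barrier, counted from the separated molecules, by 3.9 kcal/mol. Then in electronic energy in the gas phase, the change from B3LYP-D3(BJ)/def2-SVP to M06-2X/def2-TZVP//B3LYP-D3(BJ)/def2-SVP raises the barrier, counted from the separated molecules, by 6.0 kcal/mol.

One level remains on our board, with the basis set of the geometry. For it, in electronic energy in the gas phase, the change from B3LYP-D3(BJ)/def2-SVP to PBE0-D3(BJ)/def2-SVP//B3LYP-D3(BJ)/def2-SVP lowers the barrier, counted from the separated molecules, by 1.2 kcal/mol.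

With the shifts written up, we can put the barriers themselves in one row beside the saddle point. In the calculation, the barrier in electronic energy above the separated molecules in the gas phase, always with the saddle point and the minima on both sides as optimised at B3LYP-D3(BJ)/def2-SVP, comes to 8.0 kcal/mol at B3LYP-D3(BJ)/def2-SVP, 7.6 kcal/mol at B3LYP-D3(BJ)/6-31G(d), 12.8 kcal/mol at B3LYP-D3(BJ)/def2-TZVP, 11.8 kcal/mol at M06-2X/6-311+G(d,p), 14.0 kcal/mol at M06-2X/def2-TZVP and 6.8 kcal/mol at PBE0-D3(BJ)/def2-SVP.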